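Two bonds have to form in `CC(=O)/[CH:4]=[CH:2]/[CH:8]=[CH2:7].CC(=O)OC[CH:6]=[O:9]>>CC(=O)OC[C@@H:6]1[C@@H:4](C(C)=O)[CH:2]=[CH:8][CH2:7][O:9]1`: C4-C6 and C7-O9. Nothing is drawn as breaking outright, but C6-O9 drops to a single bond, C4-C2 drops to a single bond, C8-C7 drops to a single bond, and C2-C8 rises to a double bond. You end up with a product ring of six atoms, O9 among them.

That is the acetyl member. Now set beside it the hydrogen member, `[CH2:4]=[CH:2][CH:8]=[CH2:7].CC(=O)OC[CH:6]=[O:9]>>CC(=O)OC[C@H:6]1[CH2:4][CH:2]=[CH:8][CH2:7][O:9]1`. What has changed? Look at the two dienes: the acetyl group on C4 in `[CH2:7]=[CH:8]/[CH:2]=[CH:4]/C(C)=O`, a hydrogen on C4 in `[CH2:4]=[CH:2][CH:8]=[CH2:7]`, and the same dienophile, `CC(=O)OC[CH:6]=[O:9]`, in both reactions. Where does that group sit relative to the reacting atoms? Directly on C4, an atom that gains a bond in C4-C6.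

So you have two questions to carry with you. What does this group do to the barrier? And does only the new bond at C4 respond, or does C7-O9, at the other end of the diene, respond as well?

Let us fix the ground for the energies: the setting, unless another is named: electronic energy, ωB97M-V/def2-TZVP//B3LYP-D3(BJ)/def2-SVP, the gas phase, with a barrier measured from the separated molecules. How high are the barriers? In the calculation, from the hydrogen member to the acetyl member the barrier in electronic energy above the separated molecules at ωB97M-V/def2-TZVP//B3LYP-D3(BJ)/def2-SVP in the gas phase goes down by 2.4 kcal/mol, from 25.9 kcal/mol to 23.5 kcal/mol.

Now turn to the transition states, both exo, each with a ring of six reacting atoms. You will want a scale for the changes in the bonds: bond orders are Wiberg bond orders in the IAO basis, at B3LYP-D3(BJ)/def2-SVP.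

Take C4-C6, the bond at the carbon that carries the group. How long is it? C4-C6 at the transition state of the hydrogen member, 2.09 Å, is shorter than that bond at the transition state of the acetyl member, 2.18 Å. How far has it come? The share of its change in bond order that C4-C6 has made at the transition state of the acetyl member, 39%, is smaller than that at the transition state of the hydrogen member, 45%.

Then go to the other end of the diene and ask the same of C7-O9. How long is it there? C7-O9 at the transition state of the acetyl member, 1.92 Å, is shorter than that bond at the transition state of the hydrogen member, 2.04 Å. And how far has it come? The share of its change in bond order that C7-O9 has made at the transition state of the hydrogen member, 36%, is smaller than that at the transition state of the acetyl member, 44%.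

How do the two new bonds stand to each other in the acetyl member? At the transition state of the acetyl member, C7-O9 and C4-C6 are about equally far along. And where on the path do the saddle points lie? Here, the transition state is central in both members.

Where does the reaction end? The computed energies of the two sides tell you: the reaction energy in electronic energy between the separate, relaxed molecules of the two sides at ωB97M-V/def2-TZVP//B3LYP-D3(BJ)/def2-SVP in the gas phase for the hydrogen member, -27.8 kcal/mol, is lower than that for the acetyl member, -26.6 kcal/mol.

Does the C7-O9 distance at the transition state go along with the barrier here?

In this pair the lower barrier in electronic energy above the separated molecules at ωB97M-V/def2-TZVP//B3LYP-D3(BJ)/def2-SVP in the gas phase goes with the shorter C7-O9 distance at the transition state.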